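Take the step as drawn, `CC(C)[C:9]#[N+:8][O-:4].CO[C:3](C)=[CH2:1]>>CO[C@@:3]1(C)[C:9](C(C)C)=[N:8][O:4][CH2:1]1`, and begin with the groups around the reacting atoms. On the left, C9 carries an isopropyl group and is triply bonded to N8, and N8 is joined to O4. N8 bears a formal plus charge and O4 a formal minus charge, so this partner is a nitrile oxide. The other partner is an enol ether: C3 carries a methoxy group and a methyl group, and C3 is doubly bonded to C1. What sits on C1? Two hydrogens and nothing else, so C1 is a methylene end.

Now set the two sides of the arrow against each other. Which new bonds do you need? Two: C9-C3 and O4-C1 form in the same step. The carbon end of the nitrile oxide goes to the carbon that bears the methoxy group, and the oxygen end goes to the methylene end. C3-C1 drops to a single bond. C9-N8 is triple on the left and double on the right. Does any hydrogen move? No: every group stays on the atom that carried it on the left. The formal charges on N8 and O4 are gone in the product as drawn.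

What do you get? Walk round the product: O4 to N8, N8 to C9, C9 to C3, C3 to C1, and C1 back to O4. The isopropyl group stands on C9, and the methoxy and methyl groups stand on the neighbouring atom C3. C3 now has four different groups on it. At the transition state the reacting atoms form a ring of five atoms. How high is that pass?

Each number in a solvent rests on single points at the gas-phase geometries, in electronic energy at B3LYP-D3(BJ)/def2-SVP, and is set against the gas phase; the barrier is counted from the complex of the two partners; up to 0.5 kcal/mol counts as about the same. The calculation gives a barrier of 22.8 kcal/mol in the gas phase. With the conductor-like model, acetonitrile raises the barrier by 0.4 kcal/mol; toluene raises it by 0.2 kcal/mol: both count as about the same as in the gas phase. With SMD, acetonitrile raises the barrier by 0.6 kcal/mol; toluene raises it by 0.6 kcal/mol. The conductor-like model and SMD lie within 0.5 kcal/mol of each other in the barrier, for each solvent. Charges are IAO charges. The labelled atoms are C9, N8 and O4 of the nitrile oxide and C3 and C1 of the enol ether: at them C9-C3 and O4-C1 form, C3-C1 drops to a single bond, C9-N8 is triple on the left and double on the right, and N8-O4 is drawn single on both sides. The labelled atoms bear 0.33 e less charge, whatever its sign, at the transition state than at the reactant end of the path. In every 100 steps computed alike whose labelled atoms bear over 0.10 e less charge, signs aside, at the transition state, acetonitrile in the conductor-like model lowers the barrier in 31, raises it in 34 and leaves it about the same in 35: this step belongs to the 35 with about the same barrier; in SMD acetonitrile raises this step's barrier.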